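`O=C(C(F)(F)F)[C@H:6]([CH3:9])[O:2][CH:4]=[O:3]>>O=C(C(F)(F)F)[CH:6]=[CH2:9].[O:2]=[CH:4][OH:3]`

`Fc1ccccc1[C@@H:6]([CH3:9])[O:2][CH:4]=[O:3]>>Fc1ccccc1[CH:6]=[CH2:9].[O:2]=[CH:4][OH:3]`

The pair shown is made of two reactions of a single class: from left to right as drawn, an ester pyrolysis (syn elimination of an acid from a carboxylic or carbonic ester) each time.

The single change between the two structures is the group on C6: a trifluoroacetyl group in the trifluoroacetyl member, a 2-fluorophenyl group in the 2-fluorophenyl member. The left-hand side of each reaction holds one molecule, a formate ester. In it, C6 bears the methyl carbon C9 and the ester oxygen O2, and O2 is joined to the formyl carbon C4, which carries the carbonyl oxygen O3. The right-hand side holds two molecules: an alkene containing C6 and C9, and formic acid containing O2, C4, O3 and H9. In both members, the C6-O2 and H9-C9 bonds are gone and the H9-O3 bond is new. The C9-C6 bond rises to a double bond, the O2-C4 bond rises to a double bond, and the C4-O3 bond drops to a single bond. On both sides of each reaction, the changed group sits on C6, an atom whose bonds change, and it ends up in the alkene. Its attachment point is the carbonyl carbon in the trifluoroacetyl member and a ring carbon in the 2-fluorophenyl member. The fluorine atoms lie further off: three on the carbon next to that carbonyl carbon, and one on the ring carbon next to the attachment point.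

A difference of 1.0 kcal/mol or less is too close to call; above that, the lower reaction energy is the more negative or less positive one; neither the kind of energy nor the medium changes: each number is an electronic reaction energy in the gas phase; right-hand side less left-hand side, taken between the separate, relaxed molecules of the two sides: that is either member's reaction energy; reactants and products keep the structures optimised at B3LYP-D3(BJ)/def2-SVP, at whichever level their energy is computed. Taken at B3LYP/def2-SVP, the reaction energy is 13.7 kcal/mol in the trifluoroacetyl member's case and 15.4 kcal/mol in the 2-fluorophenyl member's; the two differ by 1.7 kcal/mol, with the trifluoroacetyl member the lower. The trifluoroacetyl member's reaction energy at B3LYP-D3(BJ)/def2-SVP amounts to 17.9 kcal/mol, the 2-fluorophenyl member's to 19.6 kcal/mol: the trifluoroacetyl member is lower in reaction energy by 1.7 kcal/mol. Subtracting the trifluoroacetyl member's reaction energy from the 2-fluorophenyl member's gives the energy of a formal exchange: the 2-fluorophenyl member's reaction forwards, the trifluoroacetyl member's backwards. The step from B3LYP/def2-SVP to B3LYP-D3(BJ)/def2-SVP changes the reaction energy of the trifluoroacetyl member by +4.2 kcal/mol and that of the 2-fluorophenyl member by +4.2 kcal/mol; the difference is +1.7 kcal/mol both times: unchanged to the tenth. From 168 reactions of this class 156 pairs were formed and counted: the median sizes are 4.5 kcal/mol for the shift of a reaction energy and 0.3 kcal/mol for the change of a difference; in eight pairs out of ten the change stays at 1.0 kcal/mol or less; for the 85 pairs that can be ranked at B3LYP/def2-SVP, the ranking at B3LYP-D3(BJ)/def2-SVP is the same in 77, reversed in none and too close to call in 8; this pair was itself counted. In the case of one more pair from this class, take the difference as it stands at B3LYP/def2-SVP and use that value at B3LYP-D3(BJ)/def2-SVP: eight pairs out of ten stay within 1.0 kcal/mol; in 77 of the 85 ranked pairs the lower member stays the same; the 0.3 kcal/mol of a difference compares with 4.5 kcal/mol for a reaction energy on its own: at least double; whether either level is right in itself, these counts do not say. The rule holds exactly here: the difference is the same to the tenth at both settings; and the trifluoroacetyl member keeps the lower reaction energy from B3LYP/def2-SVP to B3LYP-D3(BJ)/def2-SVP.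

How often such an estimate holds was counted on some computed cases of the class; for further cases it may hold less often.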